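Which bonds have to be made and broken in `O=[N+]([O-])[C:9](CCC/[CH:3]=[CH:4]/[CH:7]=[CH2:6])=[CH2:1]>>O=[N+]([O-])[C@:9]12CCC[C@@H:3]1[CH:4]=[CH:7][CH2:6][CH2:1]2`, and what barrier does the step have?

As drawn, from left to right, this step is an intramolecular Diels-Alder reaction. Two bonds form: C6-C1 and C3-C9. Each of them joins an end of the diene unit to an end of the alkene unit within one molecule. Four further bonds change their order, and none of these breaks outright. C7-C4 rises to a double bond. C6-C7 drops to a single bond, C4-C3 drops to a single bond, and C1-C9 drops to a single bond.

Now the atoms that carry these changes. The reactant is a single open chain. At one end lies the diene unit: C6 is a terminal methylene carbon, double-bonded to C7; C7 is singly bonded to C4; and C4 is double-bonded to C3. C7, C4 and C3 each bear one hydrogen. A tether of three methylene groups runs from C3 to C9. C9 bears the nitro group, attached through its nitrogen, and is double-bonded to C1, a second terminal methylene carbon. The nitro group therefore stands directly on a reacting atom, and the tether links two reacting atoms, C3 and C9. C1 and C6 carry hydrogens alone.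

The product holds a new six-membered ring, made of C9, C3, C4, C7, C6 and C1, and a new five-membered ring, made of C3, C9 and the tether. The two rings share C3-C9. C9 is now a quaternary carbon that keeps the nitro group, and C3 keeps one hydrogen.

The geometries come from B3LYP-D3(BJ)/def2-SVP; the barriers, electronic energies in the gas phase, count from the reactant at its lowest located minimum. +3.0 kcal/mol: by so much this step's barrier moves from B3LYP-D3(BJ)/def2-SVP, 17.6 kcal/mol, to B3LYP-D3(BJ)/def2-TZVP, 20.6 kcal/mol. Of its class 329 steps are computed alike: for them that move has a median of +2.9 kcal/mol, and eight of ten lie between +1.6 kcal/mol and +4.2 kcal/mol: this step lies inside that span. A next step of this class computed alike: its barrier at B3LYP-D3(BJ)/def2-SVP plus the class's median, give or take 1.3 kcal/mol, is what to expect at B3LYP-D3(BJ)/def2-TZVP: it held in eight of ten or more of these steps. This step's own sum, 20.5 kcal/mol, misses its barrier at B3LYP-D3(BJ)/def2-TZVP by 0.1 kcal/mol: within the allowance.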